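What did the forecaster have? It had the structures, the bonds that change, the level, the medium and the question asked. It had no number from the calculation. I start from the same drawing: `CC(C)(C)O[C:4]1=[CH:6][CH2:7][S:9](=O)(=O)[C@@H:5]1C>>CC(C)(C)O/[C:4](=[CH:5]\C)[CH:6]=[CH2:7].O=[S:9]=O`. As drawn, from left to right, this step is a cheletropic loss of sulfur dioxide from a 3-sulfolene to a diene.

I read the drawing before anything else. The reactant holds a ring of five atoms. Going round it, I meet C4, C6, C7, S9 and C5. C4 carries the tert-butoxy group and a double bond to C6. C5 carries the methyl group. C7 is a plain methylene. S9 carries two oxygens and leaves with them. Two bonds break: C5-S9 and C7-S9. C5-C4 rises to a double bond. C6-C7 rises to a double bond. C4-C6 drops to a single bond. That much is certain from the drawing.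

Now I go through the forecaster's reasoning. The forecaster reasoned that both carbon-sulfur bonds would break in one transition state. It reasoned that the methyl group on C5 would stabilize developing radical or charge character better than the methylene C7 could. It thought that the tert-butoxy group on C4 would deliver electron density toward C5 as the ring opened. The forecaster expected C5-S9 to be the longer bond at the transition state and C7-S9 to be stretched as well. The forecaster judged that the barrier would come mainly from stretching two strong bonds at once. It expected the alkoxy group and the methyl group to trim that cost. It expected a central transition state, with both bonds stretched and the diene only partly formed.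

Now the calculation. I want the saddle point itself. It carries a single imaginary frequency of 262i cm-1.

I take one carbon-sulfur bond at a time. The optimised reactant has C5-S9 at 1.85 Å at the reactant end of the path. The saddle point has C5-S9 at 2.09 Å at the transition state. The forecast of 2.50 Å for C5-S9 is 0.41 Å longer than the calculated value.

I turn to the other carbon-sulfur bond. The reactant has C7-S9 at 1.83 Å at the reactant end of the path, and the saddle point has C7-S9 at 2.43 Å at the transition state. The forecast of 2.25 Å for C7-S9 is 0.18 Å shorter than the calculated value. I set the two side by side: C5-S9 at the transition state, 2.09 Å, is shorter than C7-S9, 2.43 Å. The blind forecast that C5-S9 would be the longer bond does not hold.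

Lengths are settled, so I move to bond orders. Bond orders are Wiberg bond orders in the IAO basis and charges are IAO charges, at B3LYP-D3(BJ)/def2-SVP. The bond order of C5-S9 at the transition state, 0.49, is larger than that of C7-S9, 0.30. The carbon frame of the saddle point has C5-C4 with a bond order of 1.18 at the transition state, C6-C7 with a bond order of 1.43 and C4-C6 with a bond order of 1.41.

How far has each breaking bond come? C5-S9 has made 38% of its change in bond order, and C7-S9 has made 61% of its change in bond order. At the transition state, C5-S9 is less advanced than C7-S9. The motion over the saddle point gives one more reading: of the stretching of the two breaking bonds in the imaginary mode, C5-S9 makes up 28%. Of the stretching of the two breaking bonds in the imaginary mode, C7-S9 makes up 72%. Then I take both bonds at once. The two breaking bonds have made 50% of their change in bond order on average at the transition state. The calculation adds a synchronicity of 0.76 at the transition state. The blind forecast that the transition state would be central holds: this is a central transition state.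

Energy remains. Barriers are counted from the reactant at its lowest located minimum; unless something else is named they are given in electronic energy, in the gas phase, at ωB97M-V/def2-TZVP//B3LYP-D3(BJ)/def2-SVP. I settle the balance of the step, and the calculation has a reaction energy in electronic energy between the separate, relaxed molecules of the two sides at ωB97M-V/def2-TZVP//B3LYP-D3(BJ)/def2-SVP in the gas phase that comes to 19.8 kcal/mol. One height is still open, and for the saddle point I write down a barrier in electronic energy above the reactant at its lowest located minimum at ωB97M-V/def2-TZVP//B3LYP-D3(BJ)/def2-SVP in the gas phase that comes to 32.4 kcal/mol. The blind forecast of 31.0 kcal/mol for the barrier in electronic energy above the reactant at its lowest located minimum at ωB97M-V/def2-TZVP//B3LYP-D3(BJ)/def2-SVP in the gas phase lies 1.4 kcal/mol under the calculated value and counts as a hit.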